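`COC(=O)c1cccc([C:8](=[O:2])[CH2:9][C:5](=[O:1])[O-:7])c1`

How high is the barrier of this step, and how does that number depend on where and how it is counted?

C9 is a methylene carbon bonded to the ketone carbon C8 and to the carboxylate carbon C5. C8 carries O2 as its carbonyl oxygen and is bonded to a benzene ring, and that ring has a methyl ester group in the meta position. C5 carries O1 and O7, with the negative charge drawn on O7. The reaction as drawn is `COC(=O)c1cccc([C:8](=[O:2])[CH2:9][C:5](=[O:1])[O-:7])c1>>COC(=O)c1cccc([C:8]([O-:2])=[CH2:9])c1.[C:5](=[O:1])=[O:7]`. As drawn, from left to right, this step is a loss of carbon dioxide from a beta-keto carboxylate.

The C5-C9 bond breaks in this step. O7-C5 rises to a double bond, C9-C8 rises to a double bond, and C8-O2 drops to a single bond, which leaves the negative charge drawn on O2.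

The forecaster reasoned that the ketone at C8 would take up the electron pair left at C9. It reasoned that the ring and its ester group should lower the barrier somewhat. The forecaster expected the medium to hold the carboxylate more strongly than the diffuse enolate, which should push the barrier up. The forecaster judged that losing the carbon-carbon bond should leave the enolate and carbon dioxide above the reactant.

The level is ωB97M-V/def2-TZVP//B3LYP-D3(BJ)/ma-def2-SVP (with p functions on hydrogen) in a conductor-like polarizable continuum model of water, the energies are given in electronic energy and a barrier is counted from the reactant at its lowest located minimum, unless something else is named; the geometries were optimised in that medium too. The climb to the saddle point comes out as a barrier of 23.4 kcal/mol in electronic energy above the reactant at its lowest located minimum at ωB97M-V/def2-TZVP//B3LYP-D3(BJ)/ma-def2-SVP (with p functions on hydrogen) in a conductor-like polarizable continuum model of water. The blind forecast of 26.0 kcal/mol for the barrier in electronic energy above the reactant at its lowest located minimum at ωB97M-V/def2-TZVP//B3LYP-D3(BJ)/ma-def2-SVP (with p functions on hydrogen) in a conductor-like polarizable continuum model of water was 2.6 kcal/mol too high.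

The count can also begin elsewhere. With a second starting point, the step has a barrier of 23.2 kcal/mol in electronic energy above the minimum at the reactant end of the path at ωB97M-V/def2-TZVP//B3LYP-D3(BJ)/ma-def2-SVP (with p functions on hydrogen) in a conductor-like polarizable continuum model of water.

Next comes the level of theory, with the geometries held fixed. On the geometries optimised at B3LYP-D3(BJ)/ma-def2-SVP (with p functions on hydrogen), the saddle point's and those of the minima on both sides, the barrier in electronic energy above the reactant at its lowest located minimum in a conductor-like polarizable continuum model of water comes to 23.6 kcal/mol at B3LYP-D3(BJ)/ma-def2-SVP (with p functions on hydrogen), 22.6 kcal/mol at M06-2X/def2-TZVP, 23.0 kcal/mol at ωB97X-D/def2-TZVP and 23.4 kcal/mol at ωB97M-V/def2-TZVP.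

The last comparison concerns the medium, taken at the level of the geometries. Going from the gas phase to a conductor-like polarizable continuum model of dichloromethane at B3LYP-D3(BJ)/ma-def2-SVP (with p functions on hydrogen), both on the geometries optimised in a conductor-like polarizable continuum model of water, in electronic energy, raises the barrier, counted from the reactant at its lowest located minimum, by 8.5 kcal/mol. The same comparison runs through two further media. Going from the gas phase to a conductor-like polarizable continuum model of acetonitrile at B3LYP-D3(BJ)/ma-def2-SVP (with p functions on hydrogen), both on the geometries optimised in a conductor-like polarizable continuum model of water, in electronic energy, raises the barrier, counted from the reactant at its lowest located minimum, by 9.3 kcal/mol, and going from the gas phase to a conductor-like polarizable continuum model of water at B3LYP-D3(BJ)/ma-def2-SVP (with p functions on hydrogen), both on the geometries optimised in a conductor-like polarizable continuum model of water, in electronic energy, raises the barrier, counted from the reactant at its lowest located minimum, by 9.5 kcal/mol.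

What remains is where the step leads. The path ends with a reaction energy of 19.5 kcal/mol in electronic energy between the minima at the two ends of the path at ωB97M-V/def2-TZVP//B3LYP-D3(BJ)/ma-def2-SVP (with p functions on hydrogen) in a conductor-like polarizable continuum model of water. The same two ends have a reaction energy of 21.7 kcal/mol in electronic energy between the minima at the two ends of the path at B3LYP-D3(BJ)/ma-def2-SVP (with p functions on hydrogen) in a conductor-like polarizable continuum model of water. The products and the reactant have a reaction energy of 23.2 kcal/mol in electronic energy between the separate, relaxed molecules of the two sides at ωB97M-V/def2-TZVP//B3LYP-D3(BJ)/ma-def2-SVP (with p functions on hydrogen) in a conductor-like polarizable continuum model of water. The blind forecast of 6.0 kcal/mol for the reaction energy in electronic energy between the separate, relaxed molecules of the two sides at ωB97M-V/def2-TZVP//B3LYP-D3(BJ)/ma-def2-SVP (with p functions on hydrogen) in a conductor-like polarizable continuum model of water was 17.2 kcal/mol too low.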